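In `Cl[C:6]#[N+:5][O-:1]` the carbon C6 bears a chlorine atom and is drawn with a triple bond to N5, which carries a formal positive charge. N5 in turn is bonded to O1, which carries the formal negative charge. In `COC(=O)[C:3](F)=[CH2:7]` the alkene carbon C3 holds a fluorine atom and the methyl ester group, while its neighbour C7 is an unsubstituted methylene end. The product `COC(=O)[C@:3]1(F)[C:6](Cl)=[N:5][O:1][CH2:7]1` is a ring of five atoms in which C3, still carrying fluorine and the ester group, is joined to C6, and C7 is joined to O1.

Two new bonds are therefore needed: C6-C3 forms and O1-C7 forms. As drawn, C6-N5 drops to a double bond and C3-C7 drops to a single bond. At the saddle point the reacting atoms make up a ring of five atoms, and the ester carbonyl group is s-cis to the C3-C7 double bond. The saddle point and the minima on both sides were optimised at B3LYP-D3(BJ)/def2-SVP in the gas phase; every other level enters as a single point on those geometries.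

How high is the barrier of this ring closure, and how much does the answer depend on the level that is asked? A convention comes before any energy: what follows is electronic energy at B3LYP-D3(BJ)/def2-SVP in the gas phase wherever nothing else is named, with each barrier counted from the separated molecules. The geometry's own level yields a barrier in electronic energy above the separated molecules at B3LYP-D3(BJ)/def2-SVP in the gas phase that comes to 6.0 kcal/mol. On the same set of structures the single points return a barrier in electronic energy above the separated molecules at M06-2X/6-31G(d)//B3LYP-D3(BJ)/def2-SVP in the gas phase that comes to 9.8 kcal/mol. With the other basis set the calculation finds a barrier in electronic energy above the separated molecules at M06-2X/def2-TZVP//B3LYP-D3(BJ)/def2-SVP in the gas phase that comes to 14.2 kcal/mol. The remaining level provides a barrier in electronic energy above the separated molecules at ωB97X-D/def2-SVP//B3LYP-D3(BJ)/def2-SVP in the gas phase that comes to 10.9 kcal/mol.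

What is released once the ring is closed? For the step as optimised the answer is a -47.6 kcal/mol reaction energy in electronic energy between the separate, relaxed molecules of the two sides at B3LYP-D3(BJ)/def2-SVP in the gas phase. The single points supply a -58.5 kcal/mol reaction energy in electronic energy between the separate, relaxed molecules of the two sides at M06-2X/6-31G(d)//B3LYP-D3(BJ)/def2-SVP in the gas phase. Next stands a -50.8 kcal/mol reaction energy in electronic energy between the separate, relaxed molecules of the two sides at M06-2X/def2-TZVP//B3LYP-D3(BJ)/def2-SVP in the gas phase. The series is completed by a -53.1 kcal/mol reaction energy in electronic energy between the separate, relaxed molecules of the two sides at ωB97X-D/def2-SVP//B3LYP-D3(BJ)/def2-SVP in the gas phase.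

What remains is the distance of each barrier from that of the geometry's own level, taken in the same order of levels. Going from B3LYP-D3(BJ)/def2-SVP to M06-2X/6-31G(d)//B3LYP-D3(BJ)/def2-SVP, in electronic energy in the gas phase, raises the barrier, counted from the separated molecules, by 3.8 kcal/mol. Going from B3LYP-D3(BJ)/def2-SVP to M06-2X/def2-TZVP//B3LYP-D3(BJ)/def2-SVP, in electronic energy in the gas phase, raises the barrier, counted from the separated molecules, by 8.2 kcal/mol. Going from B3LYP-D3(BJ)/def2-SVP to ωB97X-D/def2-SVP//B3LYP-D3(BJ)/def2-SVP, in electronic energy in the gas phase, raises the barrier, counted from the separated molecules, by 4.9 kcal/mol.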